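The reaction as drawn is `[F:8][C:7][F:9].CC(C)(c1ccccc1)[C:3]#[CH:2]>>CC(C)(c1ccccc1)[C:3]1=[CH:2][C:7]1([F:8])[F:9]`. C7 carries two fluorine atoms and nothing else. C2 is the terminal carbon of the triple bond and bears one hydrogen. C3, the other alkyne carbon, bears a quaternary carbon with two methyl groups and a phenyl ring. Two bonds form, C7-C2 and C7-C3, and a three-membered ring closes with C2 and C3 left joined by a double bond.

The second member starts from `[CH:2]#[C:3]C(C)(C)c1cccc([N+](=O)[O-])c1`. It differs in one group: a nitro group at the meta position of the aryl ring. That group sits on no atom that forms a bond and next to none. Between it and C3 stand the ring and the quaternary carbon.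

What should one nitro group do from there? The forecaster reasoned that the saturated carbon and the meta placement would leave only a weak inductive pull on the triple bond. It thought of the carbene as an electrophile whose barrier would weakly follow the electron density of the alkyne. The forecaster expected the 3-nitrophenyl alkyne to be a marginally poorer nucleophile, with its barrier marginally above that of the phenyl alkyne. The gap should be so small that the two barriers would count as the same.

What follows is electronic energy at ωB97M-V/def2-TZVP on geometries from B3LYP-D3(BJ)/def2-SVP in the gas phase, with each barrier counted from the separated molecules, wherever nothing else is named. The blind forecast that the two barriers would come out about the same does not hold: the barrier in electronic energy above the separated molecules at ωB97M-V/def2-TZVP//B3LYP-D3(BJ)/def2-SVP in the gas phase for the 3-nitrophenyl member, 10.9 kcal/mol, is lower than that for the phenyl member, 12.2 kcal/mol. As for the size of the gap, the blind forecast of 0.3 kcal/mol for the gap between the two barriers in electronic energy above the separated molecules at ωB97M-V/def2-TZVP//B3LYP-D3(BJ)/def2-SVP in the gas phase came out 1.0 kcal/mol too small.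

What does the one group do to the barrier? With the nitro group in place, the barrier in electronic energy above the separated molecules at ωB97M-V/def2-TZVP//B3LYP-D3(BJ)/def2-SVP in the gas phase of the 3-nitrophenyl member lies 1.3 kcal/mol below that of the phenyl member.

What do the two transition states look like? Charges are IAO charges and bond orders are Wiberg bond orders in the IAO basis, at B3LYP-D3(BJ)/def2-SVP. The change sits beyond C3. The bond to ask about is C7-C3, then C7-C2, and then the charges on C7, C2 and C3. The two members are about the same in the share of its change in bond order that C7-C2 has made, the share of its change in bond order that C7-C3 has made, the charge on C7, the charge on C2 and the charge on C3, all at the transition state. As for the place on the path, the transition state is early in both members.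

The ring stands closed in the products, `CC(C)(C1=CC1(F)F)c1ccccc1` for the phenyl member and `CC(C)(C1=CC1(F)F)c1cccc([N+](=O)[O-])c1` for the 3-nitrophenyl member. Where the step ends, the reaction energy in electronic energy between the separate, relaxed molecules of the two sides at ωB97M-V/def2-TZVP//B3LYP-D3(BJ)/def2-SVP in the gas phase for the phenyl member, -51.0 kcal/mol, and that for the 3-nitrophenyl member, -51.0 kcal/mol, are about the same.

How far does the gap hang on the method? The barrier in electronic energy above the separated molecules at B3LYP-D3(BJ)/def2-SVP in the gas phase for the phenyl member, 5.7 kcal/mol, is higher than that for the 3-nitrophenyl member, 3.8 kcal/mol.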